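I start with the step as drawn: `[CH:9]#[N+:3][CH2-:8].C[C:7](C)=[CH:5]C(F)(F)F>>C[C:7]1(C)[CH2:8][N:3]=[CH:9][C@H:5]1C(F)(F)F`. I take the reacting atoms one at a time. C7 carries two methyl groups. C5 carries one hydrogen and the trifluoromethyl group. C8 is a methylene end with a formal negative charge. It hangs on N3, which has the formal positive charge. C9, at the other side of N3, bears one hydrogen. Two bonds form: C9-C5 and C8-C7. C5-C7 drops to a single bond, and N3-C9 drops from a triple to a double bond. The product holds a five-membered ring with one nitrogen.

As drawn, from left to right, this step is a 1,3-dipolar cycloaddition of a nitrile ylide to an alkene.

What would a forecaster say from these structures alone? The forecaster reasoned that the occupied frontier orbital of the dipole lay high. It reasoned that the trifluoromethyl group lowered the empty orbital of the alkene. The forecaster thought the two methyl groups on C7 would work against this. It concluded that they would push the barrier above that of a bare ylide and a bare alkene. The forecaster reasoned that two new sigma bonds would replace one pi bond and a high-energy dipole. It expected the product to lie below the reactants, with the quaternary center at C7 trimming that drop.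

Now I need an energy, and I fix my terms first. The setting, unless another is named: electronic energy, ωB97M-V/def2-TZVP//B3LYP-D3(BJ)/def2-SVP, the gas phase, with a barrier measured from the separated molecules.

My base number comes first. The calculation finds a 7.8 kcal/mol barrier at ωB97M-V/def2-TZVP//B3LYP-D3(BJ)/def2-SVP in the gas phase, in electronic energy, above the separated molecules. The blind forecast of 11.0 kcal/mol for the barrier in electronic energy above the separated molecules at ωB97M-V/def2-TZVP//B3LYP-D3(BJ)/def2-SVP in the gas phase was 3.2 kcal/mol too high.

I commit to that number and go on from it. Zero-point energy is my next term. With it I have a 9.3 kcal/mol barrier at ωB97M-V/def2-TZVP//B3LYP-D3(BJ)/def2-SVP in the gas phase, in electronic energy with zero-point energy, above the separated molecules.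

The enthalpy of activation is the heat content of the saddle point minus that of the starting molecules, with zero-point and thermal energy included. Here I get an 8.5 kcal/mol barrier at ωB97M-V/def2-TZVP//B3LYP-D3(BJ)/def2-SVP in the gas phase, in enthalpy, above the separated molecules.

Now free energy. The harmonic treatment gives a 22.0 kcal/mol barrier at ωB97M-V/def2-TZVP//B3LYP-D3(BJ)/def2-SVP in the gas phase, in free energy (harmonic, 1 atm), above the separated molecules. Going from electronic energy to free energy (harmonic, 1 atm) at B3LYP-D3(BJ)/def2-SVP in the gas phase raises the barrier, counted from the separated molecules, by 14.2 kcal/mol.

The low modes are my next question. Their treatment leaves a 22.1 kcal/mol barrier at ωB97M-V/def2-TZVP//B3LYP-D3(BJ)/def2-SVP in the gas phase, in free energy (low modes after Grimme, 1 atm), above the separated molecules.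

Then I change the standard state. I now have a 20.1 kcal/mol barrier at ωB97M-V/def2-TZVP//B3LYP-D3(BJ)/def2-SVP in the gas phase, in free energy (harmonic, 1 M), above the separated molecules, and beside it a 20.2 kcal/mol barrier at ωB97M-V/def2-TZVP//B3LYP-D3(BJ)/def2-SVP in the gas phase, in free energy (low modes after Grimme, 1 M), above the separated molecules.

So far I have counted from the separated molecules. The two partners also form a complex, and I can count from there. That zero gives an 11.9 kcal/mol barrier at ωB97M-V/def2-TZVP//B3LYP-D3(BJ)/def2-SVP in the gas phase, in electronic energy, above the complex of the two partners. In free energy I see a 16.8 kcal/mol barrier at ωB97M-V/def2-TZVP//B3LYP-D3(BJ)/def2-SVP in the gas phase, in free energy (harmonic, 1 M), above the complex of the two partners.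

How far apart do the two zeros lie? Counted from the complex of the two partners the barrier in electronic energy at B3LYP-D3(BJ)/def2-SVP in the gas phase is 5.7 kcal/mol higher than counted from the separated molecules. One caution: in a basis of this size each partner borrows the other's basis functions once the two are close, which lowers the complex and the transition state by a few kcal/mol against the separated molecules (basis-set superposition).

That settles the start of the path. I turn to where the step leads.

The two sides give a -74.9 kcal/mol reaction energy at ωB97M-V/def2-TZVP//B3LYP-D3(BJ)/def2-SVP in the gas phase, in electronic energy, between the separate, relaxed molecules of the two sides. The blind forecast of -62.0 kcal/mol for the reaction energy in electronic energy between the separate, relaxed molecules of the two sides at ωB97M-V/def2-TZVP//B3LYP-D3(BJ)/def2-SVP in the gas phase was 12.9 kcal/mol too high. The path has a -70.8 kcal/mol reaction energy at ωB97M-V/def2-TZVP//B3LYP-D3(BJ)/def2-SVP in the gas phase, in electronic energy, between the minima at the two ends of the path. I also find a -63.2 kcal/mol reaction energy at B3LYP-D3(BJ)/def2-SVP in the gas phase, in electronic energy, between the minima at the two ends of the path.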